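In `[BH3-:8][NH3+:3].c1ccc(/[CH:6]=[N:1]/c2ccco2)cc1>>[BH2:8][NH2:3].c1ccc([CH2:6][NH:1]c2ccco2)cc1`, two bonds have to be made, H3-N1 and H8-C6, and two have to be broken, H3-N3 and B8-H8. The step drawn here, read from left to right, is a transfer of two hydrogens from an amine borane to an imine.

The amine borane `[BH3-:8][NH3+:3]` consists of one boron atom, B8, and one nitrogen atom, N3, joined to each other, with three hydrogens on each. As drawn, B8 has a formal negative charge and N3 a formal positive charge. Among the three hydrogens on B8 is H8, and among the three on N3 is H3. The two other hydrogens on each atom stay where they are.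

The imine `[CH:6](=[N:1]\c1ccco1)/c1ccccc1` has its double bond between C6 and N1. C6 carries one hydrogen and an unsubstituted phenyl ring. N1 carries no hydrogen, and its remaining bond goes to a furan ring, at the ring carbon next to the ring oxygen. That ring has five members, four carbons and one oxygen. No atom of the phenyl ring or of the furan ring bears a label in the reaction.

H3 passes from N3 to N1, from one nitrogen to another, and H8 passes from B8 to C6, from boron to carbon. C6-N1 drops to a single bond. In `c1ccc([CH2:6][NH:1]c2ccco2)cc1`, C6 now bears two hydrogens and the phenyl ring, and N1 bears the former H3 and the furan ring. In `[BH2:8][NH2:3]`, B8 and N3 bear two hydrogens each, and neither atom has a formal charge.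

On geometries from B3LYP-D3(BJ)/def2-SVP throughout: electronic energies in the gas phase, with barriers from the separated molecules. +4.6 kcal/mol: by so much this step's barrier moves from B3LYP-D3(BJ)/def2-SVP, 7.8 kcal/mol, to ωB97M-V/def2-TZVP, 12.4 kcal/mol. Among the 52 steps of its class computed alike the median move is +7.1 kcal/mol; between +6.5 kcal/mol and +8.6 kcal/mol lie eight of ten: this step lies under the lower end of that span. The barrier at B3LYP-D3(BJ)/def2-SVP with the class's median added came within 1.5 kcal/mol of the barrier at ωB97M-V/def2-TZVP in eight of ten or more of these steps: allow for as much on a next step of the class. This step's own sum, 14.9 kcal/mol, misses its barrier at ωB97M-V/def2-TZVP by 2.5 kcal/mol: more than the allowance; taken as it is, the barrier at B3LYP-D3(BJ)/def2-SVP misses that at ωB97M-V/def2-TZVP by 4.6 kcal/mol; this step is one of the 52 steps counted.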